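`[H]/N=C1/[N:6](/[CH:1]=[N:7]/C)[CH2:4]1`

Start with the ring of four reacting atoms at the saddle point, C4, N6, C1 and N7, in this step: `[H]/N=C1/[N:6](/[CH:1]=[N:7]/C)[CH2:4]1>>[H]/N=C1/[N:6]=[CH:1][N:7](C)[CH2:4]1`. A class here gathers steps in which the same bonds change; in this step a carbon-nitrogen bond forms, a carbon-nitrogen bond breaks, a carbon-nitrogen single bond becomes a double bond and a carbon-nitrogen double bond becomes a single bond; its fellow members are steps that start from one molecule, from a public data set, recomputed here. For the class it counts which bonds change and which of them share an atom, nothing else in the molecule; no member has more than 9 non-hydrogen atoms. What is the reactant, then? You have a three-membered ring of N6, C4 and one unlabelled carbon. That unlabelled carbon carries a double bond out of the ring to a nitrogen with one hydrogen. C4 is a methylene group, bonded to N6 and to the unlabelled carbon. N6 is the ring nitrogen, and it also bears a side chain. What does that chain hold? C1, with its one hydrogen, is joined to N6 by a single bond and to N7 by a double bond, and N7 carries a methyl group. Which bonds change? C4-N7 forms. C4-N6 breaks, and this opens the three-membered ring. C1-N6 rises to a double bond, and N7-C1 drops to a single bond. And what is new in the product? You now have a five-membered ring of N6, C1, N7, C4 and the unlabelled carbon. In it N7 has three carbon neighbours, and N6 has two. In this class one molecule passes through the saddle point; level, geometries and harmonic frequencies: B3LYP-D3(BJ)/def2-SVP, gas phase; both barriers count from the minimum at the reactant end of the path. No vibration is ever at rest; what all of them keep at absolute zero is the zero-point energy, and its change enters the barrier. This step has an electronic barrier of 38.0 kcal/mol; with zero-point energy it stands at 36.0 kcal/mol: a correction of -2.0 kcal/mol. 76 of this class's steps give a median correction of -2.2 kcal/mol; their middle four fifths span -3.1 kcal/mol to -1.5 kcal/mol; the step told here lies inside that range. With 2.2 kcal/mol taken off, the electronic barrier met the barrier with zero-point energy within 0.9 kcal/mol in at least four of five counted steps; the same serves for a further step of the class. On this step the rule predicts 35.8 kcal/mol, the calculation finds 36.0 kcal/mol, 0.2 kcal/mol away, inside the margin.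

How often such an estimate holds was counted on some computed cases of the class; for further cases it may hold less often.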